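`[CH2:4]=[N+:9]=[N-:3].CCS(=O)(=O)[C:2]#[N:8]`

The cyano carbon C2 of `CCS(=O)(=O)[C:2]#[N:8]` bears an ethylsulfonyl group, whose sulfur carries two oxygens and an ethyl chain; N8, the other end of the cyano group, bears no substituent. In `[CH2:4]=[N+:9]=[N-:3]`, C4 bears two hydrogens and is doubly bonded to the central nitrogen N9, which carries a formal positive charge; the terminal nitrogen N3 carries a formal negative charge. The step as drawn is `[CH2:4]=[N+:9]=[N-:3].CCS(=O)(=O)[C:2]#[N:8]>>CCS(=O)(=O)[C:2]1=[N:8][N:3]=[N:9][CH2:4]1`. As drawn, from left to right, this step is a 1,3-dipolar cycloaddition of a diazo compound to a nitrile.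

The product `CCS(=O)(=O)[C:2]1=[N:8][N:3]=[N:9][CH2:4]1` is one neutral molecule with a five-membered ring of two carbons and three nitrogens, in the sequence C2, N8, N3, N9, C4. Two new bonds stand in it: C4-C2 forms between the carbon ends of the two molecules, and N3-N8 forms between their nitrogen ends. C4-N9 drops to a single bond, and C2-N8, triple in the nitrile, is double in the product. N9 and N3 bear no formal charge on the product side. C4 is the one ring atom with four single bonds. Each of the three ring nitrogens has two ring neighbours and no substituent.

The energies are electronic, in the gas phase; each reaction energy is taken between the separate, relaxed molecules of the two sides; one set of geometries, optimised at B3LYP-D3(BJ)/def2-SVP, serves both levels. At B3LYP-D3(BJ)/def2-SVP this step's reaction energy is -22.9 kcal/mol; at ωB97M-V/def2-TZVP it is -24.8 kcal/mol: a shift of -1.9 kcal/mol. Among the 63 steps counted for this class, the median shift is -2.8 kcal/mol, with eight of ten between -4.2 kcal/mol and -0.4 kcal/mol; among those counted, this step lies inside that span. Given a further step of the class, the estimate of the reaction energy at ωB97M-V/def2-TZVP is the value at B3LYP-D3(BJ)/def2-SVP less 2.8 kcal/mol, give or take 2.4 kcal/mol (how far that span reaches from its median); the margin is on the shift between the two levels alone, not on how accurate either level is. Applied to this step, the rule turns -22.9 kcal/mol into -25.7 kcal/mol (less 2.8 kcal/mol); at ωB97M-V/def2-TZVP the calculation gives -24.8 kcal/mol; the two values lie 0.9 kcal/mol apart, inside the margin.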